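`CC(=O)[N-:8][N+:7](C)=[CH2:2].CO[C:1](C)=[CH2:4]`

An acetyl group on N8, a methyl group on N7, and a methoxy group and a methyl group on C1: these are the groups at the reacting atoms of `CC(=O)[N-:8][N+:7](C)=[CH2:2].CO[C:1](C)=[CH2:4]>>CO[C@:1]1(C)[CH2:2][N:7](C)[N:8](C(C)=O)[CH2:4]1`. C2 and C4 each carry two hydrogens and no other group. As drawn, from left to right, this step is a 1,3-dipolar cycloaddition of an azomethine imine to an alkene.

What is each molecule? The azomethine imine, `[CH2:2]=[N+:7](C)[N-:8]C(C)=O`, is a chain of three reacting atoms: C2, N7 and N8. C2 is a methylene carbon, joined to N7 by a double bond. N7 bears the positive formal charge and N8 the negative one. The remaining neighbour of N8 is the carbonyl carbon of the acetyl group. The alkene, `[CH2:4]=[C:1](C)OC`, has its double bond between C1 and C4. C1 carries no hydrogen: its neighbours are the oxygen of the methoxy group, the carbon of the methyl group and C4. C4 is the methylene end.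

Which bonds change, and between which atoms? Two bonds form, each joining an end of one molecule to an end of the other. C2-C1 forms, linking the methylene carbon of the azomethine imine to the alkene carbon that holds the methoxy group. N8-C4 forms, linking the acetyl-bearing nitrogen to the methylene end of the alkene. C2-N7 drops to a single bond, and C1-C4 drops to a single bond.

What is new in the product, `CO[C@:1]1(C)[CH2:2][N:7](C)[N:8](C(C)=O)[CH2:4]1`? It holds a new five-membered ring of three carbons and two nitrogens. The formal charges are gone. C1 now bears the methoxy group and the methyl group between two ring carbons, and it is drawn as a stereocentre.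

Electronic energies in the gas phase, barriers from the separated molecules; both levels on geometries from B3LYP-D3(BJ)/def2-SVP. The barrier of this step: 15.1 kcal/mol at B3LYP-D3(BJ)/def2-SVP; 19.8 kcal/mol at B3LYP-D3(BJ)/def2-TZVP; the move, +4.7 kcal/mol. Among the 95 steps of its class computed alike the median move is +4.2 kcal/mol; between +3.5 kcal/mol and +5.0 kcal/mol lie eight of ten: this step lies inside that span. Add the class's median to a barrier at B3LYP-D3(BJ)/def2-SVP: in eight of ten or more of these steps the sum lay within 0.8 kcal/mol of the barrier at B3LYP-D3(BJ)/def2-TZVP; on a next step of the class allow for as much. On this step itself 15.1 kcal/mol with the median added gives 19.3 kcal/mol, 0.5 kcal/mol from the 19.8 kcal/mol at B3LYP-D3(BJ)/def2-TZVP: within that allowance.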